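`C[N+:5](C)([O-:2])[CH2:6][C:4]#[C:3]c1ccc(Br)cc1`

What does "the barrier" of this step amount to, counted from which starting point, at which level of theory and in which medium?

N5 carries a formal positive charge and bears two methyl groups, the formally negative O2 and the methylene carbon C6. C6 is attached to C4, one end of a carbon-carbon triple bond. The other end, C3, bears an aryl ring with bromine opposite its point of attachment. The reaction as drawn is `C[N+:5](C)([O-:2])[CH2:6][C:4]#[C:3]c1ccc(Br)cc1>>C[N:5](C)[O:2][C:3](c1ccc(Br)cc1)=[C:4]=[CH2:6]`. The step drawn here, read from left to right, is a [2,3] shift of propargylamine N-oxides to O-allenyl hydroxylamines.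

On the right, O2 stands on C3, which keeps its aryl ring, and N5 keeps O2 and the two methyl groups. C3, C4 and C6 make up an allene chain with C6 as its methylene end. Comparing the two sides, C3-O2 forms and C6-N5 breaks. C4-C6 gains double-bond character, and C3-C4 goes from a drawn triple bond to a drawn double bond.

How high is the saddle point between these two structures? From which minimum is that height taken? How far does the figure move with the level and with the medium?

The setting, unless another is named: electronic energy, ωB97M-V/def2-TZVP//B3LYP-D3(BJ)/def2-SVP, the gas phase, with a barrier measured from the reactant at its lowest located minimum. The step then carries a barrier that comes to 21.9 kcal/mol in electronic energy above the reactant at its lowest located minimum at ωB97M-V/def2-TZVP//B3LYP-D3(BJ)/def2-SVP in the gas phase.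

A second starting point is the minimum that the path itself reaches on the reactant side. From there, the calculation finds a barrier that comes to 19.6 kcal/mol in electronic energy above the minimum at the reactant end of the path at ωB97M-V/def2-TZVP//B3LYP-D3(BJ)/def2-SVP in the gas phase.

The level of theory comes next. Level after level on the same structures (the saddle point and the minima on both sides, from B3LYP-D3(BJ)/def2-SVP), the barrier in electronic energy above the reactant at its lowest located minimum in the gas phase reads 12.4 kcal/mol at B3LYP-D3(BJ)/def2-SVP, 16.0 kcal/mol at B3LYP-D3(BJ)/def2-TZVP, 17.9 kcal/mol at ωB97X-D/def2-SVP, 21.8 kcal/mol at ωB97X-D/def2-TZVP and 21.9 kcal/mol at ωB97M-V/def2-TZVP.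

The reference for the next three comparisons is the level that produced the geometries. In electronic energy in the gas phase, the change from B3LYP-D3(BJ)/def2-SVP to B3LYP-D3(BJ)/def2-TZVP//B3LYP-D3(BJ)/def2-SVP raises the barrier, counted from the reactant at its lowest located minimum, by 3.6 kcal/mol. In the second comparison, in electronic energy in the gas phase, the change from B3LYP-D3(BJ)/def2-SVP to ωB97X-D/def2-SVP//B3LYP-D3(BJ)/def2-SVP raises the barrier, counted from the reactant at its lowest located minimum, by 5.5 kcal/mol. In the third, in electronic energy in the gas phase, the change from B3LYP-D3(BJ)/def2-SVP to ωB97X-D/def2-TZVP//B3LYP-D3(BJ)/def2-SVP raises the barrier, counted from the reactant at its lowest located minimum, by 9.4 kcal/mol.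

What happens to the count when a surrounding solvent enters the calculation? Four settings answer this. At B3LYP-D3(BJ)/def2-SVP, in electronic energy, a conductor-like polarizable continuum model of acetonitrile in place of the gas phase raises the barrier, counted from the reactant at its lowest located minimum, by 4.3 kcal/mol. In a second treatment of the same solvent, at B3LYP-D3(BJ)/def2-SVP, in electronic energy, the SMD (solvation model based on density) continuum model of acetonitrile in place of the gas phase raises the barrier, counted from the reactant at its lowest located minimum, by 2.7 kcal/mol. Turning to the other solvent, at B3LYP-D3(BJ)/def2-SVP, in electronic energy, a conductor-like polarizable continuum model of toluene in place of the gas phase raises the barrier, counted from the reactant at its lowest located minimum, by 2.5 kcal/mol. To complete the comparison, at B3LYP-D3(BJ)/def2-SVP, in electronic energy, the SMD (solvation model based on density) continuum model of toluene in place of the gas phase raises the barrier, counted from the reactant at its lowest located minimum, by 1.6 kcal/mol.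

Where does the step lead? The step has a reaction energy that comes to -22.1 kcal/mol in electronic energy between the minima at the two ends of the path at B3LYP-D3(BJ)/def2-SVP in the gas phase. It also has a reaction energy that comes to -15.9 kcal/mol in electronic energy between the minima at the two ends of the path at ωB97M-V/def2-TZVP//B3LYP-D3(BJ)/def2-SVP in the gas phase.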